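`N#CC[N:9]=[N+:7]=[N-:1].COc1cccc([C:4]#[C:6]C)c1>>COc1cccc(-[c:4]2[n:1][n:7][n:9](CC#N)[c:6]2C)c1`

`N#CC[N:9]=[N+:7]=[N-:1].COC(=O)C[C:4]#[C:6]C>>COC(=O)C[c:4]1[n:1][n:7][n:9](CC#N)[c:6]1C`

Read from left to right, both reactions drawn here are of one class: each is a 1,3-dipolar cycloaddition of an azide to an alkyne.

One change separates the two drawings, the group on C4: the 3-methoxyphenyl member has a benzene ring there, joined through a ring carbon and bearing a methoxy group; the (methoxycarbonyl)methyl member has a methylene carbon there, and that carbon carries a methyl ester. Everything else is shared. The azide is the same molecule in both, a chain of three nitrogens, N9, N7 and N1, with a cyanomethyl group on N9. N7 is the central nitrogen and carries the formal positive charge; N1 is the terminal one and carries the formal negative charge. The other partner in each case is an internal alkyne, C4 triple-bonded to C6, with a methyl group on C6.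

Two new bonds form, N9-C6 and N1-C4, joining the two ends of the azide chain to the two alkyne carbons. Nothing breaks outright: N9-N7, N7-N1 and C6-C4 all stay, as bonds inside the new ring. Worth noting for later where the changed group sits: directly on C4, an atom that takes on a new bond, N1-C4. Each product is a triazole, a five-membered ring running N1, N7, N9, C6, C4, and every substituent stays on the atom that bore it.

Each structure is the one optimised at B3LYP-D3(BJ)/def2-SVP, whatever the level of its energy; all barriers here are electronic energies in the gas phase; at 1.0 kcal/mol or less a gap counts as too close to call; the two barriers have the same kind of zero: the separated molecules.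

At B3LYP-D3(BJ)/def2-SVP one finds a barrier of 14.8 kcal/mol for the 3-methoxyphenyl member and of 12.0 kcal/mol for the (methoxycarbonyl)methyl member; the (methoxycarbonyl)methyl member's is the lower by 2.8 kcal/mol.

For the 3-methoxyphenyl member the barrier at B3LYP-D3(BJ)/def2-TZVP is 18.3 kcal/mol, for the (methoxycarbonyl)methyl member it is 15.6 kcal/mol, a gap of 2.7 kcal/mol with the (methoxycarbonyl)methyl member as the lower.

Set against B3LYP-D3(BJ)/def2-SVP, B3LYP-D3(BJ)/def2-TZVP moves the 3-methoxyphenyl member's barrier by +3.5 kcal/mol and the (methoxycarbonyl)methyl member's by +3.6 kcal/mol; taken as the (methoxycarbonyl)methyl member's barrier less the 3-methoxyphenyl member's, the gap is -2.8 kcal/mol at B3LYP-D3(BJ)/def2-SVP and -2.7 kcal/mol at B3LYP-D3(BJ)/def2-TZVP, a move of 0.1 kcal/mol.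

Taking the counted pairs of the class together, 510 pairs of 385 reactions, the sizes of the moves have these medians: 3.9 kcal/mol for a barrier, 0.3 kcal/mol for a gap; for eight of ten gaps the move is 0.7 kcal/mol or less; of the 267 pairs whose gap is called at B3LYP-D3(BJ)/def2-SVP, the order at B3LYP-D3(BJ)/def2-TZVP is the same in 217, the reverse in 1 and too close to call in 49; the count takes in this pair too.

Where a further pair of the class comes in, the estimate of the gap at B3LYP-D3(BJ)/def2-TZVP is the gap at B3LYP-D3(BJ)/def2-SVP, to within 0.7 kcal/mol in eight cases of ten; a single barrier is another matter: its median move, 3.9 kcal/mol, is at least twice the gap's, 0.3 kcal/mol; these numbers leave aside how near either level comes to the truth.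

The gap of this pair moves by 0.1 kcal/mol, which lies within the 0.7 kcal/mol that covers eight cases of ten; the (methoxycarbonyl)methyl member has the lower barrier at B3LYP-D3(BJ)/def2-SVP and at B3LYP-D3(BJ)/def2-TZVP alike: the order holds.

How often such an estimate holds was counted on some computed cases of the class; for further cases it may hold less often.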